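Notes on one swap. Same bridged skeleton twice: `O=C([C@@H:1]1[CH2:5][C@H:10]2[CH:4]=[CH:3][C@@H:9]1[CH:6]=[CH:7]2)C(F)(F)F` has a trifluoroacetyl group on C1, and `N#Cc1cccc([C@H:1]2[CH2:5][C@H:10]3[CH:4]=[CH:3][C@@H:9]2[CH:6]=[CH:7]3)c1` has a 3-cyanophenyl group on that same carbon. C1 is bonded to C9 and to C5, and C5 is a methylene joined to C10. The step as drawn for the trifluoroacetyl member is `O=C(C(F)(F)F)[C@@H:1]1[CH2:5][C@@H:10]2[CH:7]=[CH:6][C@H:9]1[CH:3]=[CH:4]2>>O=C(C(F)(F)F)[CH:1]=[CH2:5].[cH:10]1[cH:7][cH:6][cH:9][cH:3][cH:4]1`. C9-C1 and C10-C5 break, and C1-C5 rises to a double bond. The six ring carbons C10, C7, C6, C9, C3 and C4 leave as `c1ccccc1`. The 3-cyanophenyl member breaks the same two bonds and gives `C=Cc1cccc(C#N)c1`. The varied group sits directly on an atom that loses a bond.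

The forecaster reasoned that the carbonyl of the trifluoroacetyl group would overlap directly with the breaking bond and the forming alkene. It thought a carbonyl bearing a trifluoromethyl group should be an unusually strong pi acceptor. The same overlap should help the product enone too. The aryl ring was thought to offer weaker conjugation, and the meta cyano group should add little. The forecaster expected the trifluoroacetyl member to have the lower barrier. It guessed how wide the gap would be, since both groups would conjugate and the skeleton would stay identical.

For the energies, unless the sentence names something else, read every energy as electronic energy at ωB97M-V/def2-TZVP on geometries from B3LYP-D3(BJ)/def2-SVP in the gas phase and every barrier as measured from the reactant at its lowest located minimum. The blind forecast that the trifluoroacetyl member would have the lower barrier holds: the barrier in electronic energy above the reactant at its lowest located minimum at ωB97M-V/def2-TZVP//B3LYP-D3(BJ)/def2-SVP in the gas phase for the 3-cyanophenyl member, 31.7 kcal/mol, is higher than that for the trifluoroacetyl member, 26.8 kcal/mol. On the size of the gap, the blind forecast of 2.0 kcal/mol for the gap by which the trifluoroacetyl member would lie below the other, both barriers taken in electronic energy above the reactant at its lowest located minimum at ωB97M-V/def2-TZVP//B3LYP-D3(BJ)/def2-SVP in the gas phase, came out 2.9 kcal/mol too small. In the calculation, the barrier in electronic energy above the reactant at its lowest located minimum at ωB97M-V/def2-TZVP//B3LYP-D3(BJ)/def2-SVP in the gas phase of the 3-cyanophenyl member lies 4.9 kcal/mol above that of the trifluoroacetyl member.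

Now each transition state, bonds one at a time. Bond orders are Wiberg bond orders in the IAO basis and charges are IAO charges, at B3LYP-D3(BJ)/def2-SVP. Start with the bond at the varied group, C9-C1: the share of its change in bond order that C9-C1 has made at the transition state of the trifluoroacetyl member, 66%, is larger than that at the transition state of the 3-cyanophenyl member, 59%. Then C10-C5, at the methylene end: the share of its change in bond order that C10-C5 has made at the transition state of the trifluoroacetyl member, 32%, is smaller than that at the transition state of the 3-cyanophenyl member, 40%. Within each member, at the transition state of the trifluoroacetyl member, C9-C1 is further along than C10-C5, and C9-C1 is further along than C10-C5 at the transition state of the 3-cyanophenyl member. As for the place on the path, the transition state is central in both members.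

Now the charges, atom by atom. On C1, which carries the group, the charge on C1 at the transition state of the trifluoroacetyl member, -0.21 e, is more negative than that at the transition state of the 3-cyanophenyl member, -0.14 e. At C5, the charge on C5 at the transition state of the trifluoroacetyl member, -0.23 e, is more positive than that at the transition state of the 3-cyanophenyl member, -0.26 e. At C10, the charge on C10 at the transition state of the trifluoroacetyl member, -0.10 e, and that at the transition state of the 3-cyanophenyl member, -0.10 e, are about the same.

On where the step ends, the reaction energy in electronic energy between the separate, relaxed molecules of the two sides at ωB97M-V/def2-TZVP//B3LYP-D3(BJ)/def2-SVP in the gas phase for the trifluoroacetyl member, -0.7 kcal/mol, is higher than that for the 3-cyanophenyl member, -2.4 kcal/mol. One look back at the barriers: the barrier in electronic energy above the reactant at its lowest located minimum at B3LYP-D3(BJ)/def2-SVP in the gas phase for the 3-cyanophenyl member, 23.4 kcal/mol, is higher than that for the trifluoroacetyl member, 18.2 kcal/mol.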